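The bonds to be made and broken carry the atom labels of this reaction: `Cl[C:8]#[N+:3][O-:5].COC[CH:1]=[S:2]>>COC[C@@H:1]1[O:5][N:3]=[C:8](Cl)[S:2]1`. The step drawn here, read from left to right, is a 1,3-dipolar cycloaddition of a nitrile oxide to a thiocarbonyl group. On the left side stand two molecules. The nitrile oxide `Cl[C:8]#[N+:3][O-:5]` has a triple bond C8-N3, a formal positive charge on N3, a formal negative charge on O5 and a chlorine atom on C8. The thiocarbonyl compound `COC[CH:1]=[S:2]` has the double bond S2-C1, and C1 bears one hydrogen and a methoxymethyl group. The right side holds one molecule, `COC[C@@H:1]1[O:5][N:3]=[C:8](Cl)[S:2]1`, with a ring of five atoms: C1, O5, N3, C8 and S2 in that order. The new bond C8-S2 joins the nitrile carbon to the sulfur, and the new bond O5-C1 joins the oxygen to the thiocarbonyl carbon. S2-C1 drops to a single bond, and C8-N3 is drawn double on the product side. No bond between labelled atoms is lost outright. The formal charges on N3 and O5 are gone. C1 is drawn as a stereocentre with one defined configuration. A reaction energy here is the product side's energy less the reactant side's, taken between the separate, relaxed molecules of the two sides; in this class two molecules become one; energies, geometries and harmonic frequencies alike come from B3LYP-D3(BJ)/def2-SVP, gas phase. A correction of +3.6 kcal/mol leads from this step's reaction energy of -51.3 kcal/mol in electronic energy to -47.7 kcal/mol with zero-point energy. Every vibration keeps some energy even at absolute zero, its zero-point energy; one molecule made from two has more vibrations than the two had together. Taking every class together, over 22,029 computed steps in which two molecules become one, none larger than 28 non-hydrogen atoms, the median correction is +4.5 kcal/mol, four in five from +3.4 kcal/mol to +5.6 kcal/mol; a step of an unknown class can go by this: add 4.5 kcal/mol to its electronic reaction energy, give or take 1.1 kcal/mol. That margin comes from the classes counted, most of them cycloadditions, and holds less often outside them. In this class by itself 71 steps are counted: a median correction of +3.1 kcal/mol, with four in five from +2.5 kcal/mol to +4.1 kcal/mol; the step told here stands inside that range. The finer rule puts the reaction energy with zero-point energy of a further step of the class at its electronic reaction energy plus 3.1 kcal/mol, margin 1.0 kcal/mol (how far that range reaches from its median); both margins are on the correction between the two kinds of energy, neither on the level's own error. On this step the coarser rule gives -46.8 kcal/mol against -47.7 kcal/mol computed: 0.9 kcal/mol apart, inside the coarser rule's margin of 1.1 kcal/mol. The class's rule yields -51.3 kcal/mol plus 3.1 kcal/mol, that is -48.2 kcal/mol, and leaves 0.5 kcal/mol to the computed -47.7 kcal/mol: inside the class's margin of 1.0 kcal/mol; of the two the class's rule lands nearer. With the geometries unchanged, a better level, ωB97M-V/def2-TZVP, gives this step an electronic reaction energy of -58.8 kcal/mol.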